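What has to be known before anything else is what is drawn: `C[C:1]1=[N+:4]([O-:3])CCC1.CC(=O)[C:6](C)=[CH2:8]>>CC(=O)[C@:6]1(C)[O:3][N:4]2CCC[C@@:1]2(C)[CH2:8]1`. At first sight the forecaster judged C1 to be heavily substituted, with its methyl group and its place in the ring. It reasoned that C8 would be the open, more nucleophilic end of the alkene and would pair with the electrophilic carbon C1, but it was mistaken about the alkene's polarity: C8, as the β carbon of an enone, is the electrophilic end. The forecaster expected O3-C6 to trail C1-C8, partly because a quaternary centre would arise at C6 and partly because the acetyl group would spread out charge that might otherwise pull the oxygen in. The forecaster argued that substitution at the atoms of the new carbon-carbon bond should raise the barrier above that of an unencumbered case. It also expected both forming bonds to be still long at the saddle point. The forecaster concluded that the transition state would be early, since the step should release energy and lose little conjugation on approach.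

Each of those points needs a number. What kind of step is this, and who brings which atoms?

As drawn, from left to right, this step is a 1,3-dipolar cycloaddition of a nitrone to an alkene. Partner A is `C[C:1]1=[N+:4]([O-:3])CCC1`, which bears C1, O3 and N4, and partner B is `[CH2:8]=[C:6](C)C(C)=O`, which bears C6 and C8. Two bonds form, C1-C8 and O3-C6, and the drawn product holds a new five-membered ring of C1, C8, C6, O3 and N4. C1-N4 drops to a single bond, and C8-C6 drops to a single bond.

Which pair of frontier orbitals stands closer in energy? The gap from the HOMO of partner B to the LUMO of partner A at B3LYP-D3(BJ)/def2-SVP, 6.6 eV, is larger than the gap from the HOMO of partner A to the LUMO of partner B at B3LYP-D3(BJ)/def2-SVP, 4.0 eV.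

Is there a genuine saddle point between the two sides? The optimised structure has a single imaginary frequency of 462i cm-1. What do the new bonds measure once they are complete? The yardstick comes from C1-C8 at 1.54 Å at the product end of the path and O3-C6 at 1.41 Å.

How long is the carbon-carbon contact at the saddle point? The computed structure has C1-C8 at 2.02 Å at the transition state, and the forecast of 2.18 Å for C1-C8 turned out 0.16 Å too long. And the contact from oxygen to carbon? There the structure has O3-C6 at 2.22 Å, and the forecast of 2.42 Å for O3-C6 turned out 0.20 Å too long.

A distance says how close two atoms stand; what has to be known next is how much bond exists there, and the charges are IAO charges and the bond orders are of Wiberg's kind, in the IAO basis, at B3LYP-D3(BJ)/def2-SVP. The new bonds show a bond order of 0.50 for C1-C8 at the transition state and a bond order of 0.29 for O3-C6. The bonds already present in the partners stand at a bond order of 1.22 for C1-N4, a bond order of 1.40 for C8-C6 and a bond order of 1.25 for N4-O3. How much of the journey do those figures represent? C1-C8 has made 51% of its change in bond order, and O3-C6 has made 31% of its change in bond order. On average the two forming bonds stand at 41% of their change in bond order. The blind forecast that the transition state would be early does not hold: this is a central transition state.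

Is there any intermediate stop on the way? Along the path the bonds change in one stage. Does charge cross between the partners on the way to the saddle point? Partner A has given up 0.07 e of charge at the transition state, and partner B has taken up 0.07 e of charge at the transition state.

Only the energy remains to be settled. Unless something else is named, an energy here is an enthalpy at B3LYP-D3(BJ)/def2-TZVP on geometries from B3LYP-D3(BJ)/def2-SVP in the gas phase and a barrier is counted from the separated molecules. The transition state computed for this step is the exo one. Over the whole step the calculation has a reaction energy that comes to -16.8 kcal/mol in enthalpy between the separate, relaxed molecules of the two sides at B3LYP-D3(BJ)/def2-TZVP//B3LYP-D3(BJ)/def2-SVP in the gas phase.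

What is paid to reach the saddle point, and what comes back? The 19.6 kcal/mol of electronic energy to distort partner A, the 12.8 kcal/mol of electronic energy to distort partner B and the electronic interaction energy of -26.9 kcal/mol between them add up to the barrier of 5.5 kcal/mol in electronic energy above the separated molecules at B3LYP-D3(BJ)/def2-SVP in the gas phase.

How much does the height depend on the method applied to those fixed geometries? With the saddle point and the minima on both sides kept as optimised at B3LYP-D3(BJ)/def2-SVP, the barrier in enthalpy above the separated molecules in the gas phase comes to 6.3 kcal/mol at B3LYP-D3(BJ)/def2-SVP, 11.5 kcal/mol at M06-2X/6-311+G(d,p), 8.8 kcal/mol at M06-2X/6-31G(d), 12.7 kcal/mol at ωB97M-V/def2-TZVP and 13.2 kcal/mol at B3LYP-D3(BJ)/def2-TZVP. The blind forecast of 17.5 kcal/mol for the barrier in enthalpy above the separated molecules at B3LYP-D3(BJ)/def2-TZVP//B3LYP-D3(BJ)/def2-SVP in the gas phase turned out 4.3 kcal/mol too high. For steps of this kind the more reliable ωB97M-V/def2-TZVP puts the reaction energy about 12 kcal/mol lower than B3LYP-D3(BJ)/def2-TZVP does, which would make it about -29 kcal/mol in enthalpy for this step.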